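In `CO[C:1](=[S:7])[O:8][c:2]1ccc(COC(C)=O)cc1>>CO[C:1]([S:7][c:2]1ccc(COC(C)=O)cc1)=[O:8]`, the carbon C1 bears three groups as drawn: a methoxy group, the sulfur S7 through a double bond and the oxygen O8 through a single bond. The step drawn here, read from left to right, is a 1,3 shift of an aryl group from oxygen to sulfur in O-aryl thiono compounds.

The reactant is a thionocarbonate diester with two different groups on its oxygens: methyl on one and an aryl ring on O8. That aryl ring is a benzene ring, attached to O8 through its carbon C2. The two ring neighbours of C2 each bear one hydrogen and no substituent. Para to C2 stands an acetoxymethyl group: a methylene unit joined to the oxygen of an acetate ester. In the reactant S7 is terminal, bonded to C1 alone, while O8 links C1 and C2 and bears nothing else. No atom of the reactant carries a formal charge.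

The ring carbon C2 exchanges its partner: C2-O8 breaks and C2-S7 forms. At C1, O8-C1 rises to a double bond and C1-S7 drops to a single bond. The product is a thiocarbonate in which S7 now bridges C1 and C2, and O8 is the terminal carbonyl oxygen on C1.

Both barriers are electronic energies in the gas phase, counted from the reactant at its lowest located minimum, on geometries from B3LYP-D3(BJ)/def2-SVP. From B3LYP-D3(BJ)/def2-SVP to B3LYP-D3(BJ)/def2-TZVP this step's barrier goes from 43.6 kcal/mol to 41.2 kcal/mol: by -2.4 kcal/mol. The moves of 253 steps computed alike in its class have the median -2.3 kcal/mol; eight of ten are found in the span from -2.5 kcal/mol to -1.9 kcal/mol: this step lies inside that span. On a next step computed alike the B3LYP-D3(BJ)/def2-SVP barrier and the class's median together estimate the barrier that B3LYP-D3(BJ)/def2-TZVP would give, allowance 0.4 kcal/mol: it held in eight of ten or more of these steps. With nothing added this step's barriers at B3LYP-D3(BJ)/def2-SVP and at B3LYP-D3(BJ)/def2-TZVP lie 2.4 kcal/mol apart; with the median added the sum reads 41.3 kcal/mol and misses by 0.1 kcal/mol: within the allowance. This step belongs to the 253 steps counted.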